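`CC[N+:1](=[CH2:6])[O-:7].CN(C)C(=O)[C:8]#[N:9]`

Look at what sits on the reacting atoms. In the nitrone, N1 carries an ethyl group and the formal positive charge, C6 is a bare methylene end double-bonded to N1, and O7 hangs on N1 with the formal negative charge. In the other partner, C8 is the nitrile carbon, and it carries the dimethylamide group through that group's carbonyl carbon. N9 is the nitrile nitrogen, at the open end of the molecule, with nothing on it but the triple bond to C8. So one partner brings a three-atom unit, C6, N1 and O7, and the other brings a two-atom unit, C8 and N9. The reaction as drawn is `CC[N+:1](=[CH2:6])[O-:7].CN(C)C(=O)[C:8]#[N:9]>>CC[N:1]1[CH2:6][N:9]=[C:8](C(=O)N(C)C)[O:7]1`. The step drawn here, read from left to right, is a 1,3-dipolar cycloaddition of a nitrone to a nitrile.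

Now the bookkeeping from the drawing. Two bonds form, C6-N9 and O7-C8. C6-N1 drops to a single bond. N9-C8 starts as a triple bond and stands as a double bond in the drawn product. The drawn product holds a five-membered ring. The ethyl group stays on N1 and the dimethylamide group stays on C8.

That is as far as the drawing goes, and the rest has to come from the calculation. For the numbers below, the level is B3LYP-D3(BJ)/def2-SVP in the gas phase and the energies are given in electronic energy, unless something else is named; a barrier is counted from the complex of the two partners. Also, bond orders are Wiberg bond orders in the IAO basis. The path has a single stage.

Take the two gaps that have to close, C6-N9 and O7-C8. At 1% of the stretch of the path in which the bonds change the electronic energy at B3LYP-D3(BJ)/def2-SVP in the gas phase is 5.2 kcal/mol above the complex of the two partners, with C6-N9 at 2.57 Å (bond order 0.06), O7-C8 at 2.42 Å (0.07).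

Where does the transition state lie? The transition state comes at 53% of the stretch of the path in which the bonds change. What do C6-N9 and O7-C8 look like at that point? At 53% of the stretch of the path in which the bonds change the electronic energy at B3LYP-D3(BJ)/def2-SVP in the gas phase is 18.2 kcal/mol above the complex of the two partners, with C6-N9 at 1.97 Å (bond order 0.45), O7-C8 at 1.90 Å (0.42).

How high is that point for anyone planning this reaction? The climb comes out as a barrier of 18.2 kcal/mol in electronic energy above the complex of the two partners at B3LYP-D3(BJ)/def2-SVP in the gas phase. Beside it stands a barrier of 20.0 kcal/mol in electronic energy above the complex of the two partners at ωB97M-V/def2-TZVP//B3LYP-D3(BJ)/def2-SVP in the gas phase.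

How far have the two forming bonds come at the transition state? The two forming bonds have made 41% of their change in bond order at the transition state, on average: by that measure (under 40% early, over 60% late) it is central; where it lies on the way, in per cent of the stretch, is another measure.

Now turn to C6-N9 and O7-C8 again. At 96% of the stretch of the path in which the bonds change the electronic energy at B3LYP-D3(BJ)/def2-SVP in the gas phase is 8.6 kcal/mol below the complex of the two partners, with C6-N9 at 1.51 Å (bond order 0.95), O7-C8 at 1.41 Å (0.98).

At 96% of that stretch the path is not yet at its end: the energy there lies 5.6 kcal/mol above the minimum at the product end of the path. The calculation gives a reaction energy in electronic energy between the minima at the two ends of the path at B3LYP-D3(BJ)/def2-SVP in the gas phase that comes to -14.2 kcal/mol.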